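`[C@:9]1([C:8](OC)=O)([CH2:5][CH2:3][C@H:6]([CH2:1][CH2:4]1)[CH2:2]Nc1c(NC(=O)CC(F)(F)F)cccn1)[c:7]1ccccc1`

Start with what hangs on the ring: C9 carries both a phenyl group, C7, and a methyl ester, C8, while C6, on the opposite side, carries the methylene C2. That methylene leads through an amine nitrogen to a pyridine, and the pyridine bears an amide ending in a trifluoromethyl group. Here is the whole molecule: `[C@:9]1([C:8](OC)=O)([CH2:5][CH2:3][C@H:6]([CH2:1][CH2:4]1)[CH2:2]Nc1c(NC(=O)CC(F)(F)F)cccn1)[c:7]1ccccc1`. The moving part is the all-carbon ring C9-C5-C3-C6-C1-C4. Reading round it from C9, the path runs through C5 and C3 to C6, then back through C1 and C4. Start and end are drawn alike, with every bond kept. What happens here is a cyclohexane ring passing out of its chair. C8 on C9 is equatorial, C7 on C9 is axial and C2 on C6 is equatorial in the starting chair. Behind the coordinates and energies stands a neural network potential named OrbMol v2. Whether this chair is the lower of the two was not computed.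

The forecaster began from the bare cyclohexane ring, taking its climb to the crest and its twist-boat level as a baseline, then adjusted for the substituents. C9 looked like the crowded centre, with the phenyl pressing on the axial hydrogens on C1 and C3, so leaving the chair seemed likely to splay those contacts apart and let the phenyl turn, which put the end state a little below the parent value. Geminal substitution seemed to make flexing slightly easier, yet eclipsing at the crest and carrying C9's groups past the hydrogens on C5 and C4 had a cost, so the barrier was pegged at the parent value or slightly above it. The arm on C6 was read as flexible, paying a small penalty in the twist form and able to swing away, while its remote amide stayed a spectator at the crest. Folding the arm's donors toward the ester carbonyl across the ring needed large rearrangement, so that contact earned only slight credit. The forecaster then committed to a barrier and an end state on that reasoning.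

Now for the calculation. A chair stands at the start and a boat-like form at the end. The ring's puckering amplitude goes from 0.58 Å in the chair to 0.57 Å at the top of the barrier and to 0.73 Å in the boat-like form. Gas-phase electronic energy is meant, counted from the first minimum. The climb comes to a barrier of 10.2 kcal/mol. A single starting conformer stands behind the barrier. The end lies 6.7 kcal/mol above the start. The other chair lies beyond this step and was left out. The same profile carries a return barrier of 3.5 kcal/mol. Time to score the forecast. The guess for the barrier, 10.5 kcal/mol, ended up 0.3 kcal/mol too high. For the end minus the start the forecast was 5.0 kcal/mol, 1.7 kcal/mol too low. One last line for the notes on where these energies come from. The potential was built to copy ωB97M-V/def2-TZVPD.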